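`Fc1ccccc1C1([S@H+:6][SiH2-:7])CC1>>Fc1ccccc1C1([S:6][SiH3:7])CC1`

`CC(C)(C)C1([S@@H+:6][SiH2-:7])CC1>>CC(C)(C)C1([S:6][SiH3:7])CC1`

Read from left to right, both reactions drawn here are of one class: each is a shift of a hydrogen from sulfur to silicon in the Lewis adduct of a silylene with a single thiol molecule, the second half of the insertion into the S-H bond, computed in the gas phase.

Same in both: a cyclopropane ring, and on one of its carbons a sulfur atom, S6. S6 bears H6 and a formal positive charge, and it is bonded to Si7, which carries two other hydrogens and a formal negative charge. The 2-fluorophenyl member and the tert-butyl member share this core. The reacting atoms are the same three in each: the Si7-H6 bond forms and the S6-H6 bond breaks, H6 passing from sulfur to silicon. The S6-Si7 link is drawn as a single bond on both sides. The one change between the members is the second substituent on that ring carbon. In the 2-fluorophenyl member it is a benzene ring joined through one carbon, with fluorine on the adjacent ring position. In the tert-butyl member it is a central carbon carrying three methyl groups. Either way the group sits on the carbon next to S6, a carbon that neither gains nor loses a bond. The products are neutral: S6 is bonded to the ring carbon and to Si7 only, Si7 carries three hydrogens, the former H6 among them, and both formal charges are gone.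

For either member a barrier is the height above the reactant at its lowest located minimum; the geometries come from the gas phase for both media; which barrier is the lower is said only for gaps over 1.0 kcal/mol; all barriers here are electronic energies from one level, B3LYP-D3(BJ)/def2-SVP.

In the gas phase one finds a barrier of 16.3 kcal/mol for the 2-fluorophenyl member and of 17.5 kcal/mol for the tert-butyl member; the gap is 1.2 kcal/mol, and the lower barrier is the 2-fluorophenyl member's.

The barriers in a conductor-like polarizable continuum model of acetonitrile are 19.9 kcal/mol for the 2-fluorophenyl member and 21.0 kcal/mol for the tert-butyl member: the 2-fluorophenyl member has the lower barrier, by 1.1 kcal/mol.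

From the gas phase to the conductor-like model of acetonitrile the 2-fluorophenyl member's barrier moves by +3.6 kcal/mol and the tert-butyl member's by +3.5 kcal/mol; the tert-butyl member's barrier less the 2-fluorophenyl member's makes a gap of +1.2 kcal/mol before the change and of +1.1 kcal/mol after, a move of 0.1 kcal/mol.

Among 123 counted pairs that 117 reactions of the class form, a single barrier moves by a median of 4.0 kcal/mol, the gap of a pair by a median of 0.5 kcal/mol, signs left aside; eight of ten gaps stay within 0.9 kcal/mol; of the 50 pairs whose gap is called in the gas phase, the order in the conductor-like model of acetonitrile is the same in 31, the reverse in none and too close to call in 19; the class's count takes in this pair too.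

Turning to a further pair of the class, the gap in the conductor-like model of acetonitrile is usually found within 0.9 kcal/mol of the gap in the gas phase; a barrier by itself moves by 4.0 kcal/mol in the median, at least twice as far as a gap (0.5 kcal/mol); these numbers leave aside how near the continuum model comes to the truth.

With 0.1 kcal/mol, the move of this pair's gap lies within the allowance of 0.9 kcal/mol; the pair's order holds: the 2-fluorophenyl member has the lower barrier in the gas phase and in the conductor-like model of acetonitrile.

How often such an estimate holds was counted on some computed cases of the class; for further cases it may hold less often.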